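`[CH2:4]=[CH:5][CH:8]=[CH2:6].CCOC(=O)[C:3]#[C:7]C(F)(F)F`

Two carbons of the alkyne are the reacting atoms on one side, and each carries a group: C3 bears the ethyl ester group and C7 the trifluoromethyl group, so neither carries hydrogen. On the other side stand C4 and C6, the two methylene ends of the butadiene chain, with C5 and C8 between them. The reaction as drawn is `[CH2:4]=[CH:5][CH:8]=[CH2:6].CCOC(=O)[C:3]#[C:7]C(F)(F)F>>CCOC(=O)[C:3]1=[C:7](C(F)(F)F)[CH2:6][CH:8]=[CH:5][CH2:4]1`.

Reading the labels across the arrow, C4-C3 and C6-C7 are new bonds, and they close a six-membered ring made of C3, C7, C6, C8, C5 and C4. In that ring C5-C8 rises to a double bond, C4-C5 drops to a single bond, C8-C6 drops to a single bond, and C3-C7 drops to a double bond.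

As drawn, from left to right, this step is a Diels-Alder reaction with an alkyne as the dienophile.

Turning an acyl group about its bond to the alkyne carbon can give more than one saddle point, and only one of them is given here, so its barrier is not shown to be the lowest; in a check of twelve reactions of ester and ketone alkynes (b3lyp-d3bj with def2-svp, three starts each, one group turned) two or three were found, the next about as high as the lowest on ten.

The drawing carries no energy. How high does the saddle point between these molecules stand? Which number belongs to which level of theory, when the structures stay fixed? And where does the step end?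

To keep each number attached to its meaning, unless the sentence names something else, read every energy as electronic energy at ωB97M-V/def2-TZVP on geometries from B3LYP-D3(BJ)/def2-SVP in the gas phase and every barrier as measured from the separated molecules. On that footing the calculation arrives at a 13.4 kcal/mol barrier at ωB97M-V/def2-TZVP//B3LYP-D3(BJ)/def2-SVP in the gas phase, in electronic energy, above the separated molecules.

Set side by side, keeping the structures of the saddle point and of the minima on both sides as B3LYP-D3(BJ)/def2-SVP gave them, the barrier in electronic energy above the separated molecules in the gas phase is 7.6 kcal/mol at B3LYP-D3(BJ)/def2-SVP, 16.3 kcal/mol at B3LYP/6-31G(d), 10.9 kcal/mol at B3LYP-D3(BJ)/def2-TZVP, 14.9 kcal/mol at ωB97X-D/def2-TZVP and 13.4 kcal/mol at ωB97M-V/def2-TZVP.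

Each of these numbers can also be read against the level that produced the geometries. Taking that level as the reference, in electronic energy in the gas phase, the change from B3LYP-D3(BJ)/def2-SVP to B3LYP/6-31G(d)//B3LYP-D3(BJ)/def2-SVP raises the barrier, counted from the separated molecules, by 8.7 kcal/mol. Against the same reference, in electronic energy in the gas phase, the change from B3LYP-D3(BJ)/def2-SVP to B3LYP-D3(BJ)/def2-TZVP//B3LYP-D3(BJ)/def2-SVP raises the barrier, counted from the separated molecules, by 3.3 kcal/mol. Likewise, in electronic energy in the gas phase, the change from B3LYP-D3(BJ)/def2-SVP to ωB97X-D/def2-TZVP//B3LYP-D3(BJ)/def2-SVP raises the barrier, counted from the separated molecules, by 7.3 kcal/mol.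

Past the saddle point lies the product, `CCOC(=O)[C:3]1=[C:7](C(F)(F)F)[CH2:6][CH:8]=[CH:5][CH2:4]1`, a six-membered ring with the ester group on C3, the trifluoromethyl group on C7, and double bonds at C3-C7 and C5-C8.

The computed path shows a -70.6 kcal/mol reaction energy at B3LYP-D3(BJ)/def2-SVP in the gas phase, in electronic energy, between the minima at the two ends of the path. The computed step has a -70.8 kcal/mol reaction energy at ωB97M-V/def2-TZVP//B3LYP-D3(BJ)/def2-SVP in the gas phase, in electronic energy, between the minima at the two ends of the path.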